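Two bonds have to break in `O=[C:9]1[C@H:5]2C[C@H](c3nccs3)[C@H:4]([CH:7]=[CH:6]2)[O:3]1>>O=[C:9]=[O:3].c1csc([C@H]2C[CH:5]=[CH:6][CH:7]=[CH:4]2)n1`: C5-C9 and C4-O3. No new bond is drawn between atoms that start apart. I read the left side. C5 and C4 belong to a six-membered carbon ring. C9 and O3 link them as a two-atom bridge, and C9 carries the carbonyl oxygen. The carbon next to C4 on the saturated side of the ring carries the five-membered ring with sulfur and nitrogen. That ring keeps all its bonds as drawn. Now the right side. C9 and O3 leave as carbon dioxide, so O3-C9 gains double-bond character. The six-membered carbon ring stays behind. C5-C6 rises to a double bond. C7-C4 rises to a double bond. C6-C7 drops to a single bond.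

The step drawn here, read from left to right, is a retro-Diels-Alder loss of carbon dioxide from the bicyclic adduct of a 2-pyrone and an alkene.

Now I list what is open. How high is the saddle point? What number does each level put on it? On which side of zero do the two sides end up? I work from one set of structures. The saddle point and the minima on both sides were optimised at B3LYP-D3(BJ)/def2-SVP, and every other level is a single point on those structures.

Here the level is B3LYP-D3(BJ)/def2-SVP in the gas phase, energies are told in electronic energy and a barrier is measured from the reactant at its lowest located minimum, save where something else is named. For the saddle point I write down a barrier that comes to 32.5 kcal/mol above the reactant at its lowest located minimum, in electronic energy at B3LYP-D3(BJ)/def2-SVP in the gas phase. The first single point returns a barrier that comes to 37.9 kcal/mol above the reactant at its lowest located minimum, in electronic energy at PBE0-D3(BJ)/def2-SVP//B3LYP-D3(BJ)/def2-SVP in the gas phase. The second single point returns a barrier that comes to 39.3 kcal/mol above the reactant at its lowest located minimum, in electronic energy at ωB97M-V/def2-TZVP//B3LYP-D3(BJ)/def2-SVP in the gas phase. The third single point returns a barrier that comes to 36.4 kcal/mol above the reactant at its lowest located minimum, in electronic energy at ωB97X-D/6-311+G(d,p)//B3LYP-D3(BJ)/def2-SVP in the gas phase.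

Now the two ends of the step, in the same order of levels. I start with a reaction energy that comes to -3.6 kcal/mol between the separate, relaxed molecules of the two sides, in electronic energy at B3LYP-D3(BJ)/def2-SVP in the gas phase. Next I note a reaction energy that comes to 3.5 kcal/mol between the separate, relaxed molecules of the two sides, in electronic energy at PBE0-D3(BJ)/def2-SVP//B3LYP-D3(BJ)/def2-SVP in the gas phase. Then comes a reaction energy that comes to -2.3 kcal/mol between the separate, relaxed molecules of the two sides, in electronic energy at ωB97M-V/def2-TZVP//B3LYP-D3(BJ)/def2-SVP in the gas phase. The list closes with a reaction energy that comes to -4.9 kcal/mol between the separate, relaxed molecules of the two sides, in electronic energy at ωB97X-D/6-311+G(d,p)//B3LYP-D3(BJ)/def2-SVP in the gas phase.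

One job remains. I set each barrier against the level that found the structures, and I keep the same order. To begin, with B3LYP-D3(BJ)/def2-SVP as the reference, PBE0-D3(BJ)/def2-SVP//B3LYP-D3(BJ)/def2-SVP gives a barrier, counted from the reactant at its lowest located minimum, that is 5.4 kcal/mol higher, in electronic energy in the gas phase. Next in line, with B3LYP-D3(BJ)/def2-SVP as the reference, ωB97M-V/def2-TZVP//B3LYP-D3(BJ)/def2-SVP gives a barrier, counted from the reactant at its lowest located minimum, that is 6.8 kcal/mol higher, in electronic energy in the gas phase. And to close the list, with B3LYP-D3(BJ)/def2-SVP as the reference, ωB97X-D/6-311+G(d,p)//B3LYP-D3(BJ)/def2-SVP gives a barrier, counted from the reactant at its lowest located minimum, that is 3.9 kcal/mol higher, in electronic energy in the gas phase.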